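Bonds to make and break, read off `[CH2:8]=[N+:9]=[N-:7].CC(=O)O[C:4]1=[CH:6]CCC1>>CC(=O)O[C@:4]12CCC[C@H:6]1[CH2:8][N:9]=[N:7]2`: C8-C6 and N7-C4 form, and no bond breaks outright. As drawn, from left to right, this step is a 1,3-dipolar cycloaddition of a diazo compound to an alkene. C8-N9 drops to a single bond. C4-C6 drops to a single bond. N9-N7 is drawn double on both sides of the arrow.

The left-hand molecule is diazomethane, `[CH2:8]=[N+:9]=[N-:7]`. C8 is a methylene carbon with two hydrogens, double-bonded to N9. N9 carries the formal plus charge and is double-bonded in turn to the terminal N7, which carries the formal minus charge. C8 and N7 are the two ends of this three-atom chain, and they are the atoms that take up the new bonds.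

The other molecule is `CC(=O)O[C:4]1=[CH:6]CCC1`, a cyclopentene with an acetoxy group on the alkene. C4 and C6 are the alkene carbons of the five-membered carbocycle, and three methylene groups complete that ring. C4 bears the acetoxy group through its ester oxygen, and C6 bears one hydrogen. The drawing pairs the ends in one particular way: the terminal nitrogen N7 goes to C4, and the methylene carbon C8 goes to C6.

At the saddle point the reacting atoms C8, N9, N7, C4 and C6 form a ring of five atoms.

What is new in `CC(=O)O[C@:4]12CCC[C@H:6]1[CH2:8][N:9]=[N:7]2` is a five-membered ring of C4, C6, C8, N9 and N7, fused to the carbocycle along C4-C6, with a nitrogen-nitrogen double bond in it and no formal charges. C4 now bears the acetoxy group and N7, and has no hydrogen. C6 keeps its hydrogen and now bears C8. Both are drawn as stereocentres.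

In this class two molecules meet at the saddle point; level, geometries and harmonic frequencies: B3LYP-D3(BJ)/def2-SVP; ideal gases, 298.15 K, 1 atm each; barriers count from the separated molecules. A Gibbs free energy of activation adds to the electronic barrier the changes in zero-point energy, thermal enthalpy and, times minus the temperature, entropy. This reaction's barrier: 11.3 kcal/mol in electronic energy, 25.7 kcal/mol in free energy; the correction is +14.4 kcal/mol. Two molecules become one unit at the saddle point, so free motion turns into vibration: the entropy term alone comes to +13.6 kcal/mol. Over 641 counted reactions of the class: a median of +14.4 kcal/mol, +13.4 kcal/mol to +15.5 kcal/mol for four in five; here it lies inside that range. A margin of 1.1 kcal/mol around the electronic barrier plus 14.4 kcal/mol took in at least four in five of these reactions: keep it for a further reaction. 11.3 kcal/mol plus 14.4 kcal/mol makes 25.7 kcal/mol; computed: 25.7 kcal/mol; the gap, 0.0 kcal/mol, lies inside the margin.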